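In `Fc1ccc(-c2nc([C:5]#[CH:8])oc2-c2ccncc2)cc1.Fc1ccc(C[N:4]=[N+:7]=[N-:3])cc1>>Fc1ccc(C[n:4]2[c:5](-c3nc(-c4ccc(F)cc4)c(-c4ccncc4)o3)[cH:8][n:3][n:7]2)cc1`, the alkyne carbon C5 carries the oxazole ring through the ring carbon between its oxygen and nitrogen, and the alkyne carbon C8 carries a hydrogen. On the azide, N4 carries the methylene of the fluorobenzyl group, N7 is the central nitrogen and N3 is the terminal nitrogen with no substituent. The drawing shows a cycloaddition of an azide to a terminal alkyne that gives the 1,5-triazole. Two bonds form, C8-N3 and C5-N4. In the product the oxazole on C5 and the fluorobenzyl group on N4 stand on adjacent atoms of the new ring.

The forecaster had the drawings, the changing bonds, the method and what was asked, and no number. The forecaster argued that a barrier should arise because the azide must bend and the alkyne must lose linearity. It expected the conjugated oxazole to lower the acceptor orbitals of the alkyne and to help slightly. It also expected a cost from placing the benzyl-bearing nitrogen next to the oxazole. The forecaster reasoned that the two partners should attract each other in the reactant arrangement, and that losing part of this attraction at the transition state should raise the barrier a little. For the transition state, the forecaster expected polarization by the oxazole to make C8 the more electrophilic alkyne position. It reasoned that the unsubstituted N3 could approach this open carbon closely, so that C8-N3 should be the more advanced bond. The forecaster expected C5-N4 to stay longer because it joins two substituted centers and should develop less electronically. The origin of both energies and geometries is a neural network potential, OrbMol v2. The potential aims to copy ωB97M-V with def2-TZVPD. A small network trained on related steps at the potential's target DFT level corrected geometries and energies alike.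

Now the saddle point. The optimised structure has 2.09 Å for C8-N3 and 2.15 Å for C5-N4 at the saddle point. The forecast of 1.98 Å for C8-N3 turned out 0.11 Å too short. The guess of 2.30 Å for C5-N4 turned out 0.15 Å too long. For comparison, the product has C8-N3 of length 1.35 Å at the product end and C5-N4 at 1.35 Å at the end of the path.

How do the bonds compare in electronic terms? GFN2-xTB yielded charges and Wiberg bond orders. The two forming bonds show a C8-N3 bond order of 0.32 in the transition structure and a C5-N4 bond order of 0.24. Within the alkyne and the azide, the computation gives a C8-C5 bond order of 2.52 and an N7-N3 bond order of 2.06.

How high is the step? Barriers are counted from the complex of both partners, in gas-phase electronic energy. This step has a 22.6 kcal/mol barrier. The blind forecast of 22.0 kcal/mol for the barrier came out 0.6 kcal/mol too low. The step closes with a reaction energy that comes to -70.1 kcal/mol from one end of the path to the other. The start is one located arrangement of the partners, in one conformer, which need not be the lowest.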